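Five atoms make up the ring at the saddle point of `C=CC[N+:3](=[CH2:2])[O-:7].C/[CH:9]=[CH:1]/C(F)(F)F>>C=CC[N:3]1[CH2:2][C@H:1](C(F)(F)F)[C@@H:9](C)[O:7]1`: C2, N3 and O7 of the nitrone, and C1 and C9 of the alkene. Start with the left side, as you would at the board. The nitrone carries an allyl group on N3, a methylene carbon, C2, double-bonded to N3, and an oxygen, O7, singly bonded to N3. As drawn, N3 bears the formal plus charge and O7 the formal minus charge. The alkene partner has a trifluoromethyl group on C1 and a methyl group on C9, and the two groups stand on opposite sides of the double bond. The ends of the nitrone's three-atom unit are C2 and O7, and the ends of the alkene are C1 and C9, so two new bonds are all it takes to close the ring. Which end meets which? The drawn product answers that. C2-C1 forms, which puts the methylene carbon next to the carbon with the trifluoromethyl group. O7-C9 forms, which puts the oxygen next to the carbon with the methyl group. In the same step, C2-N3 drops to a single bond and C1-C9 drops to a single bond. N3-O7 is drawn as a single bond on both sides of the arrow. The formal charges on N3 and O7 are gone from the drawn product, a neutral isoxazolidine whose ring runs N3, C2, C1, C9, O7 and back to N3. C1 and C9 are stereocentres there, each with one hydrogen and its own substituent. The allyl group rides along on N3, and its double bond stands unchanged in the product. One step carries the two molecules into one, through the exo transition state. Endo and exo go by the alkene's methyl group here, and not by its trifluoromethyl group.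

No structure was relaxed in a solvent: each number there rests on single points at the gas-phase geometries and is set against the gas phase; energies are electronic, at B3LYP-D3(BJ)/def2-SVP, the barrier counted from the complex of the two partners; 0.5 kcal/mol or less counts as about the same. The calculation gives the exo transition state a barrier of 11.8 kcal/mol in the gas phase. In acetonitrile the conductor-like model raises the barrier by 0.8 kcal/mol and SMD raises it by 0.4 kcal/mol: the second counts as about the same as in the gas phase. In toluene the conductor-like model raises the barrier by 0.5 kcal/mol and SMD raises it by 0.3 kcal/mol: both count as about the same as in the gas phase. Acetonitrile and toluene leave the barrier about where the other does, 0.3 kcal/mol apart, both in the conductor-like model. The charges are IAO charges. The labelled atoms are C2, N3 and O7 of the nitrone and C1 and C9 of the alkene; at them C2-C1 and O7-C9 form, and C2-N3 and C1-C9 drop to single bonds. The labelled atoms bear 0.28 e less charge, whatever its sign, at the transition state than at the reactant end of the path. Take 100 steps computed alike whose labelled atoms bear over 0.10 e less charge, signs aside, at the transition state: acetonitrile in the conductor-like model lowers the barrier in 31 of them, leaves it about the same in 37 and raises it in 32; this step is among the 32 with the higher barrier; in SMD acetonitrile leaves this step's barrier about the same.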